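`c1nc(cs1)NS(=O)(=O)c1ccc([O:12][c:5]2[c:11]([cH:7]c(Cl)cc2)-[c:2]2[cH:6]cn[n:4]2[CH:9](F)[F:8])c(C#N)c1`

A: Take the groups around the bond C11-C2 first, on this drawing. `c1nc(cs1)NS(=O)(=O)c1ccc([O:12][c:5]2[c:11]([cH:7]c(Cl)cc2)-[c:2]2[cH:6]cn[n:4]2[CH:9](F)[F:8])c(C#N)c1`

B: Of the four atoms beside the axis, N4 bears a branched alkyl carbon, C6 bears a hydrogen, C5 bears an ether oxygen and C7 bears a hydrogen. C11 belongs to the chlorinated benzene ring and C2 to the pyrazole, while O12 links C5 to a second benzene ring carrying a nitrile and a sulfonamide that leads to a thiazole. C9 holds F8, another fluorine and H9, and H6 sits on C6.

A: What does the motion do?

B: The motion is a rotation about the bond linking two aromatic rings, by way of the flat form. Every bond stays in place from start to end, and both ends are drawn alike. Both geometries and energies come from a neural network potential, OrbMol v2.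

A: Which way round does the passage run?

B: At the top of the barrier C5 faces C6 and C7 faces N4. The passage with C5 facing N4 was not computed.

A: The forecaster began by setting the computed pass against the worst case, O12 pressed on the difluoromethyl group, and judged the computed pass the easier one. The five-membered pyrazole ring splays its substituents outward, and that seemed to soften both contacts. O12 against H6 looked cheap, perhaps even faintly attractive, given a mildly acidic ring hydrogen and a weakly accepting oxygen. The main penalty was placed at H7 against C9, which the difluoromethyl group could ease, though not remove, by turning H9 toward the ring or tilting its fluorines away, with some bending of bond angles helping too. Conjugation across the bond was credited with a modest stabilisation in the flat form, and the wish of the aryloxy group to sit away from the pyrazole was thought to add little. The forecaster therefore settled on a moderate barrier and a minimum twisted well away from flat, reasoning that the flanking groups pushed harder than conjugation pulled.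

B: The measure is gas-phase electronic energy, from the first minimum, except where stated. The calculation finds a barrier of 10.0 kcal/mol in electronic energy. The barrier is that of a single initial conformer.

A: And the verdict on the forecast?

B: The guess of 6.0 kcal/mol for the barrier in electronic energy came out 4.0 kcal/mol too low. The calculation also returns 10.5 kcal/mol as the free energy of activation at 298 K (low modes treated after Grimme).

A: How do the two ends compare?

B: The end minus the start comes to 0.2 kcal/mol in electronic energy, and the two count as level, and the free energy of the step at 298 K comes to 0.0 kcal/mol.

A: What does the geometry do along the way?

B: The twist about C11-C2 runs from about 55° through 6° at the top of the barrier to about 60°. For the twist at the start the forecast came to 60°, about 5° too wide. The torsion angle C5-C11-C2-N4 is -175° at the top of the barrier.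

A: And the contacts?

B: Where C5 passes C6, the nearest approach is O12···H6 at 2.20 Å. At the top of the barrier, where C7 meets N4, H7···H9 is down to 1.90 Å.

A: What happens at the difluoromethyl end?

B: The group joined through N4-C9 turns as well, and at the top of the barrier the dihedral angle C2-N4-C9-F8 comes to -177°. The angle C5-C11-C2 keeps the value 121° from start to end.

A: What stands behind these energies?

B: The potential was fitted to ωB97M-V/def2-TZVPD.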